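Start at the reactant end of the path, where no bond has begun to change, and keep the whole step in view as drawn: `FC(F)(F)[C:9]1=[C:6](c2cccnc2)[C@@H:1]2CC[C@H:5]1[C:8]2=[O:3]>>[O+:3]#[C-:8].FC(F)(F)[C:9]1=[CH:5]CC[CH:1]=[C:6]1c1cccnc1`. As drawn, from left to right, this step is a cheletropic loss of carbon monoxide from a cyclic ketone to a diene.

The ketone is `[O:3]=[C:8]1[C@H:1]2CC[C@@H:5]1[C:9](C(F)(F)F)=[C:6]2c1cccnc1`. Walk round it by labels. C8 is the carbonyl carbon, double-bonded to O3 and single-bonded to two carbons, C1 and C5, and it has no other neighbour. C1 and C5 are the two bridgehead carbons, each carrying one hydrogen. Two links run between them: one through C6 and C9, which share the carbon-carbon double bond, the other through two methylene groups. So C1, C6, C9, C5 and the two methylene carbons make a six-membered ring, and C8 spans it from C1 to C5 as a one-atom bridge.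

Now the groups at the reacting atoms. C9 bears the trifluoromethyl group. C6 bears a pyridine ring, attached through a ring carbon one atom removed from the ring nitrogen. Neither end of the double bond has a hydrogen, and the two ends carry different groups. C1 is bonded to C6, and C5 is bonded to C9, so the bridgehead next to the pyridine-bearing carbon is C1 and the one next to the trifluoromethyl-bearing carbon is C5. Each bridgehead also has a methylene neighbour. C8 carries nothing beyond O3.

Now what has to change. Two bonds break, C1-C8 and C5-C8, and these are the only bonds that hold C8 to the ring. With both gone, C8 and O3 are carbon monoxide, `[C-:8]#[O+:3]`, drawn with a triple bond, a formal positive charge on O3 and a formal negative charge on C8. What stays behind is the diene `FC(F)(F)[C:9]1=[CH:5]CC[CH:1]=[C:6]1c1cccnc1`. In it C1-C6 rises to a double bond, C9-C5 rises to a double bond, and C6-C9 drops to a single bond. The six-membered ring stays intact, the two methylene groups are untouched, C1 and C5 each keep their hydrogen, and the trifluoromethyl group and the pyridine ring stay on C9 and C6. That makes six bonds to watch, among the six atoms C1, C5, C6, C8, C9 and O3.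

A bond's progress is the share made of its change in Wiberg bond order from end to end of the path; the energies, electronic, in the gas phase, at B3LYP-D3(BJ)/def2-SVP, count from the minimum at the reactant end of the path. This step's barrier is 35.1 kcal/mol and its reaction energy +8.0 kcal/mol. The saddle point has C1-C8 at 2.08 Å (bond order 0.40) and C5-C8 at 2.12 Å (bond order 0.38). 57%: so far, on the mean, the two breaking bonds have come at the saddle point; over 333 steps of the class, computed alike, the median is 58%, and the middle eight tenths run from 56% to 60%: this step lies at the lower edge of that span, within a point of its end. Of these steps the half with a reaction energy of +28.4 kcal/mol or under has its saddle points at a median of 57%, the other half at 58%: within a point of each other: in this class the two halves do not part; this step is of the less uphill half. Three classes computed alike, in the order of their median reaction energies, each with that median and with the median of how far the bonds have come at its saddle points: 258 steps of the kind a 1,3-dipolar cycloaddition of an azomethine ylide to an alkene: -43.0 kcal/mol, 27%; 32 steps of the kind a cycloreversion of a primary ozonide to a carbonyl oxide and a carbonyl compound: -10.1 kcal/mol, 54%; this step's own class, 333 steps: +28.4 kcal/mol, 58%. On a next step of this step's class allow for 2 points to either side of the class's median: eight of ten or more of its steps lie within that.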